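`c1coc([C:1]#[C:4][CH2:5][B:8]2OCCO2)c1.FC[CH:3]=[O:6]`

In the first molecule a furan ring sits on C1, one end of a carbon-carbon triple bond. The other end of that triple bond, C4, carries the methylene carbon C5, and C5 carries B8, a boron held in a ring with two oxygens and a two-carbon bridge. In the second molecule C3 is an aldehyde carbon with one hydrogen and a fluoromethyl group on it, and O6 is its oxygen.

Drawn out with labels, the step is `c1coc([C:1]#[C:4][CH2:5][B:8]2OCCO2)c1.FC[CH:3]=[O:6]>>FC[C@H:3]([C:1](c1ccco1)=[C:4]=[CH2:5])[O:6][B:8]1OCCO1`. As drawn, from left to right, this step is a propargylboration of an aldehyde, in which the far end of the triple bond takes the carbonyl carbon over a ring of six.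

Reading across the arrow, C1-C3 forms, B8-O6 forms and C5-B8 breaks, so the boron moves from carbon to oxygen and stays in its own ring. O6-C3 drops to a single bond, and C4-C5 rises to a double bond. C1-C4, triple on the left, is drawn double on the right, which leaves C1, C4 and C5 as an allene on the product side, with the furan still on C1. C3 becomes a stereocentre bearing the fluoromethyl group, a hydrogen, O6 and C1. The six atoms of the ring named above are C1, C3, O6, B8, C5 and C4.

Three bonds are in play, and the calculation follows each of them along the path. Here the level is B3LYP-D3(BJ)/def2-SVP in the gas phase, energies are told in electronic energy and a barrier is measured from the complex of the two partners, save where something else is named. The charges are IAO charges and the bond orders are of Wiberg's kind, in the IAO basis.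

Take C1-C3, B8-O6 and C5-B8 partway along the path. At 50% of the stretch of the path in which the bonds change, the electronic energy at B3LYP-D3(BJ)/def2-SVP in the gas phase is 11.5 kcal/mol above the complex of the two partners, with C1-C3 at 2.39 Å (bond order 0.17), B8-O6 at 1.59 Å (0.64), C5-B8 at 1.70 Å (0.74).

Where does the transition state lie? The transition state comes at 59% of the stretch of the path in which the bonds change. The climb to that saddle point comes out as a 12.1 kcal/mol barrier at B3LYP-D3(BJ)/def2-SVP in the gas phase, in electronic energy, above the complex of the two partners. Another calculation on the same geometry gives a 14.5 kcal/mol barrier at ωB97M-V/def2-TZVP//B3LYP-D3(BJ)/def2-SVP in the gas phase, in electronic energy, above the complex of the two partners.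

How far have the three bonds moved at that transition state? At the transition state the three forming and breaking bonds stand, on average, at 42% of their change in bond order; under 40% counts as early and over 60% as late, so it is central; the per cent of the stretch measures something else, the place on the way. How does B8-O6 stand against the other two there? At the transition state, C1-C3 is less advanced than B8-O6, and at the transition state, C5-B8 is less advanced than B8-O6.

Do the bonds change together or one after the other? Along the path B8-O6 changes before C1-C3, and along the path B8-O6 changes before C5-B8. Along the path the bonds change in one stage.

Then look again at C1-C3, B8-O6 and C5-B8. At 97% of the stretch of the path in which the bonds change, the electronic energy at B3LYP-D3(BJ)/def2-SVP in the gas phase is 14.5 kcal/mol below the complex of the two partners, with C1-C3 at 1.57 Å (bond order 0.90), B8-O6 at 1.37 Å (1.10), C5-B8 at 2.41 Å (0.10). The point at 97% of that stretch is not the path's end: its energy stands 17.0 kcal/mol above the minimum at the product end of the path. The calculation gives a reaction energy of -31.5 kcal/mol at B3LYP-D3(BJ)/def2-SVP in the gas phase, in electronic energy, between the minima at the two ends of the path.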